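The groups at the reacting atoms can be read off the drawing: `COC(=O)[c:1]1[n:9][n:6][cH:8][n:11][n:3]1.CS[C:10]#[C:4]C>>COC(=O)[C@:1]12[N:9]=[N:6][C@H:8]([N:11]=[N:3]1)[C:4](C)=[C:10]2SC`. As drawn, from left to right, this step is a Diels-Alder reaction of an azine with an alkyne. The azine is a tetrazine, a six-membered ring of C1, N9, N6, C8, N11 and N3, with its two carbons opposite each other. C1 carries a methyl ester group and C8 carries a hydrogen. Each of these carbons has two ring nitrogens as neighbours: N3 and N9 at C1, N6 and N11 at C8. The alkyne has a methylthio group on C10 and a methyl group on C4. Two bonds form in this step: C1-C10 joins the ester-bearing ring carbon to the sulfur-bearing alkyne carbon, and C8-C4 joins the ring carbon with the hydrogen to the alkyne carbon with the methyl group. C10-C4 drops from a triple to a double bond. In the ring, C1-N3, C1-N9, N11-C8 and N6-C8 drop to single bonds, while N3-N11 and N9-N6 rise to double bonds. What is new in the product is a bicyclic cage: C1 and C8 are bridgeheads joined by three bridges of two atoms each, namely N9 and N6, N3 and N11, and C10 and C4. C1 now bears the ester group, N3, N9 and C10; C8 bears its hydrogen, N6, N11 and C4. Gas phase, electronic energies, barriers from the separated molecules; the geometries come from B3LYP-D3(BJ)/def2-SVP. This step's barrier is 18.4 kcal/mol at B3LYP/def2-SVP and 6.4 kcal/mol at B3LYP-D3(BJ)/def2-SVP: it moves by -12.0 kcal/mol. The moves of 182 steps computed alike in its class have the median -9.1 kcal/mol; between -10.9 kcal/mol and -7.2 kcal/mol fall eight of ten moves: this step lies under the lower end of that span. The barrier at B3LYP-D3(BJ)/def2-SVP of a next step computed alike is estimated by its barrier at B3LYP/def2-SVP with the class's median added, give or take 1.9 kcal/mol: for eight of ten or more of the counted steps the allowance was enough. The bare distance between this step's two barriers is 12.0 kcal/mol; adding the median gives 9.3 kcal/mol and leaves 2.9 kcal/mol: outside the allowance. The 182 steps counted include this step.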